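Student: When a paper quotes a barrier for a rearrangement like this one, how far does the number move if the same structures are evaluated at other levels of theory?

Tutor: Start with the structures. The reactant `N1[C@@H]([C:8]#[N:2])[CH2:5][N:6]=[CH:7]1` is a five-membered ring. In it a methylene carbon, C5, is bonded to the imine nitrogen N6, and N6 is doubly bonded to C7, which bears one hydrogen. C7 is bonded in turn to a ring nitrogen that carries a hydrogen. Between that nitrogen and C5 sits a stereocentre, and on it hangs the cyano group, C8 triply bonded to N2.

Now read the product `N1[C@H]2[C:8]#[N+:2][N-:6][C@@H:7]1[CH2:5]2`. The nitrile nitrogen N2 is joined to N6, so N2-N6 forms. The methylene carbon has moved from nitrogen to carbon: C5-N6 breaks and C5-C7 forms. N6-C7 drops to a single bond, and C7 becomes a second stereocentre. As drawn, N2 carries a positive formal charge and N6 a negative one, where the reactant has no formal charges. The product is bicyclic. At the saddle point the reacting atoms form a ring of seven atoms.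

Three bonds made or broken in a single step, with charges appearing in the drawing: how high is the climb, and where does the product end up relative to the reactant? Before any number, the convention: what follows is electronic energy at B3LYP-D3(BJ)/def2-SVP in the gas phase wherever nothing else is named, with each barrier counted from the minimum at the reactant end of the path. The saddle point and the minima on either side of it were located there, and every other level is a single point on those geometries.

For the climb, the calculation gives a barrier of 143.9 kcal/mol in electronic energy above the minimum at the reactant end of the path at B3LYP-D3(BJ)/def2-SVP in the gas phase. For the product end it gives a reaction energy of 108.1 kcal/mol in electronic energy between the minima at the two ends of the path at B3LYP-D3(BJ)/def2-SVP in the gas phase.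

What happens with the same functional and basis set when the dispersion term is left out? The calculation then gives a barrier of 144.9 kcal/mol in electronic energy above the minimum at the reactant end of the path at B3LYP/def2-SVP//B3LYP-D3(BJ)/def2-SVP in the gas phase. Alongside it stands a reaction energy of 109.3 kcal/mol in electronic energy between the minima at the two ends of the path at B3LYP/def2-SVP//B3LYP-D3(BJ)/def2-SVP in the gas phase.

And with another functional and another basis set? There the calculation gives a barrier of 145.8 kcal/mol in electronic energy above the minimum at the reactant end of the path at ωB97M-V/def2-TZVP//B3LYP-D3(BJ)/def2-SVP in the gas phase. The product end comes out as a reaction energy of 110.9 kcal/mol in electronic energy between the minima at the two ends of the path at ωB97M-V/def2-TZVP//B3LYP-D3(BJ)/def2-SVP in the gas phase. As for your question about the shift, going from B3LYP-D3(BJ)/def2-SVP to ωB97M-V/def2-TZVP//B3LYP-D3(BJ)/def2-SVP, in electronic energy in the gas phase, raises the barrier, counted from the minimum at the reactant end of the path, by 1.9 kcal/mol.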